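On seeing the structures, the forecaster thought first of the two ends of the dipole. I write the step down as drawn: `C[N+:9](=[CH2:2])[N-:3]C(=O)C(F)(F)F.N#CC[CH:4]=[CH2:7]>>C[N:9]1[CH2:2][CH2:7][C@@H:4](CC#N)[N:3]1C(=O)C(F)(F)F`. As drawn, from left to right, this step is a 1,3-dipolar cycloaddition of an azomethine imine to an alkene. Partner A is `[CH2:2]=[N+:9](C)[N-:3]C(=O)C(F)(F)F`, which bears C2, N3 and N9, and partner B is `[CH2:7]=[CH:4]CC#N`, which bears C4 and C7.

I read the drawing atom by atom. C2 is doubly bonded to N9. N9 carries a methyl group and is joined to N3. N3 carries the trifluoroacetyl group. In partner B, C4 carries the cyanomethyl group and C7 is the methylene end. Two bonds form: C2-C7 and N3-C4. C2-N9 drops to a single bond. C7-C4 drops to a single bond. The product is drawn with a five-membered ring.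

Now for what one would expect from the structures alone. The forecaster reasoned that C2 should be a strong electrophile meeting the open terminal carbon C7. It reasoned that N3 would be a nucleophile deactivated by the acyl group, and that it would have to attack the more substituted carbon C4. The forecaster expected both bonds to form in one asynchronous event, with C2-C7 well on and N3-C4 lagging. The forecaster judged the dipole reactive and the alkene unactivated. It guessed a height for the barrier from that balance. The forecaster weighed the two bonds and a strongly exothermic ring closure, and it concluded that the transition state would be central.

I turn to the calculation and take one question at a time. What kind of path is it? The path runs in one stage. The saddle point on that path has a single imaginary frequency of 335i cm-1.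

Now the geometry, one bond at a time. I begin at the methylene end of partner B. The optimised structure has C2-C7 measuring 2.12 Å at the transition state. The forecast of 2.15 Å for C2-C7 turned out 0.03 Å too long, which counts as a hit.

I move across the ring to the nitrogen end. Here the same structure has N3-C4 measuring 2.34 Å. The forecast of 2.45 Å for N3-C4 turned out 0.11 Å too long, which counts as a hit.

For scale I look at the finished ring, where I find C2-C7 measuring 1.54 Å at the product end of the path and N3-C4 measuring 1.49 Å.

How high is the climb? Here the level is ωB97M-V/def2-TZVP//B3LYP-D3(BJ)/def2-SVP in the gas phase, energies are told in electronic energy and a barrier is measured from the separated molecules, save where something else is named. With the saddle point and the minima on both sides kept as optimised at B3LYP-D3(BJ)/def2-SVP, the barrier in electronic energy above the separated molecules in the gas phase comes to 5.7 kcal/mol at M06-2X/6-311+G(d,p), 3.2 kcal/mol at M06-2X/6-31G(d), 6.4 kcal/mol at ωB97X-D/6-311+G(d,p) and 7.8 kcal/mol at ωB97M-V/def2-TZVP. The blind forecast of 17.0 kcal/mol for the barrier in electronic energy above the separated molecules at ωB97M-V/def2-TZVP//B3LYP-D3(BJ)/def2-SVP in the gas phase turned out 9.2 kcal/mol too high.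

And the whole step, from one side to the other? Here I have a -46.8 kcal/mol reaction energy between the separate, relaxed molecules of the two sides, in electronic energy at ωB97M-V/def2-TZVP//B3LYP-D3(BJ)/def2-SVP in the gas phase.

I go back to the separate molecules and ask about their orbitals. Partner A has the HOMO of partner A at -6.8 eV at B3LYP-D3(BJ)/def2-SVP and the LUMO of partner A at -2.4 eV at B3LYP-D3(BJ)/def2-SVP. Partner B has the HOMO of partner B at -7.7 eV at B3LYP-D3(BJ)/def2-SVP and the LUMO of partner B at -0.2 eV at B3LYP-D3(BJ)/def2-SVP. Which pairing sits closer? The gap from the HOMO of partner B to the LUMO of partner A at B3LYP-D3(BJ)/def2-SVP, 5.4 eV, is smaller than the gap from the HOMO of partner A to the LUMO of partner B at B3LYP-D3(BJ)/def2-SVP, 6.5 eV.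

What does it cost each partner to take its shape at the saddle point? The electronic distortion energy of partner B at B3LYP-D3(BJ)/def2-SVP in the gas phase, 7.9 kcal/mol, is smaller than that of partner A, 16.1 kcal/mol. Once the two are bent into that shape and brought into contact, I get an electronic interaction energy of -23.2 kcal/mol between the two distorted partners at the transition state at B3LYP-D3(BJ)/def2-SVP in the gas phase.

Does charge move between them? Charges are IAO charges and bond orders are Wiberg bond orders in the IAO basis, at B3LYP-D3(BJ)/def2-SVP. Partner B has given up 0.05 e of charge at the transition state, and partner A has taken up 0.05 e of charge at the transition state. On the substituted alkene carbon I see C4 with a charge of -0.11 e at the reactant end of the path and C4 with a charge of -0.06 e at the transition state.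

The last question is where the saddle point lies along the path. I look at the bonds that form, and I find a C2-C7 bond order of 0.41 and an N3-C4 bond order of 0.25. The two drawn double bonds stand at a C2-N9 bond order of 1.38 and a C7-C4 bond order of 1.54. How far has each forming bond come? C2-C7 has made 42% of its change in bond order, and N3-C4 has made 26% of its change in bond order. The two forming bonds have made 34% of their change in bond order on average. The blind forecast that the transition state would be central does not hold: the saddle point is early.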